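Start with the groups on and next to the reacting atoms, which you can read straight from the drawing: `CC[C:3]#[N+:2][N-:8]c1ccccc1.CC(=O)[C:1]#[CH:6]>>CC[c:3]1[n:2][n:8](-c2ccccc2)[c:1](C(C)=O)[cH:6]1`. As drawn, from left to right, this step is a 1,3-dipolar cycloaddition of a nitrile imine to an alkyne. What do you see on the left? One molecule, `CC[C:3]#[N+:2][N-:8]c1ccccc1`, contains a chain of three atoms: C3, N2 and N8. C3 carries an ethyl group and has a triple bond to N2. N2 carries the formal positive charge and is bonded to N8. N8 carries the formal negative charge and a phenyl group. And the other molecule? In `[CH:6]#[C:1]C(C)=O`, a triple bond joins C1 and C6; C1 carries an acetyl group, attached through its carbonyl carbon, and C6 carries one hydrogen. Now look at the right side. The product, `CC[c:3]1[cH:6][c:1](C(C)=O)[n:8](-c2ccccc2)[n:2]1`, has no formal charges as drawn and holds a new five-membered ring of two nitrogens and three carbons. The ring atoms, in order, are C3, N2, N8, C1 and C6. Which bonds are new? There are two: C3-C6 forms, joining the ethyl-bearing carbon to the hydrogen-bearing carbon, and N8-C1 forms, joining the phenyl-bearing nitrogen to the acetyl-bearing carbon. Which bonds are gone? No bond breaks in the drawing. C3-N2 and C6-C1 are triple bonds on the left and ring bonds on the right. The geometries come from B3LYP-D3(BJ)/def2-SVP and stay the same at both levels; a reaction energy is the difference between the separate, relaxed molecules of the two sides; electronic energies in the gas phase are used throughout. From B3LYP/def2-SVP to B3LYP-D3(BJ)/def2-SVP this step's reaction energy goes from -100.4 kcal/mol to -108.7 kcal/mol; the shift is -8.3 kcal/mol. Within the class, over 384 counted steps, the median shift is -7.7 kcal/mol, with eight of ten between -9.7 kcal/mol and -5.3 kcal/mol; this step, one of those counted, lies inside that span. As to a further step of the class, its reaction energy at B3LYP/def2-SVP less 7.7 kcal/mol stands for the one at B3LYP-D3(BJ)/def2-SVP, usually to within 2.4 kcal/mol, that span's farthest reach from its median; the margin tells how well the one level can stand in for the other in this class, not how accurate either is. On this step: -100.4 kcal/mol less 7.7 kcal/mol gives -108.1 kcal/mol, where B3LYP-D3(BJ)/def2-SVP gives -108.7 kcal/mol; the difference, 0.6 kcal/mol, is inside the margin.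

How often such an estimate holds was counted on some computed cases of the class; for further cases it may hold less often.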